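For the reaction `CCC(=O)[C:3]#[N+:1][S-:2].COC(=O)[C:7]#[C:4]C(F)(F)F>>CCC(=O)[c:3]1[n:1][s:2][c:4](C(F)(F)F)[c:7]1C(=O)OC`, which bonds have to be made and broken, and how high is the barrier?

Two bonds have to be made: C3-C7 and S2-C4 form, in the same step. No bond breaks outright. C3-N1 and C7-C4 are each drawn as a triple bond in the reactants and as a ring bond in the product.

Let us read the structures atom by atom. Take `CCC(=O)[C:3]#[N+:1][S-:2]`. Its reacting atoms form the chain C3, N1, S2. C3 is triple-bonded to N1, and N1 is singly bonded to S2. N1 carries a formal plus charge and S2 a formal minus charge. C3 also bears the ketone carbonyl carbon, and that carbon carries the ethyl group.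

Now take `COC(=O)[C:7]#[C:4]C(F)(F)F`. Its reacting atoms are the two ends of the triple bond. C7 bears the methyl ester group, and C4 bears the trifluoromethyl group. The two ends are different, so the pairing has to be read off the product.

The product is `CCC(=O)[c:3]1[n:1][s:2][c:4](C(F)(F)F)[c:7]1C(=O)OC`. It holds a five-membered ring. Walk round it from sulfur: S2, N1, C3, C7, C4, and back to S2. So C3 is joined to C7, the carbon with the ester group, and S2 is joined to C4, the carbon with the trifluoromethyl group. The link between N1 and S2 is kept. The ketone group stays on C3, the ester group stays on C7, and the trifluoromethyl group stays on C4. The ketone and ester groups therefore stand on neighbouring ring carbons. The product as drawn carries no formal charges.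

Energies are electronic, at B3LYP-D3(BJ)/def2-SVP; the barrier is counted from the complex of the two partners; each number in a solvent rests on single points at the gas-phase geometries and is set against the gas phase; 0.5 kcal/mol or less counts as about the same. For this step the calculation gives a barrier of 9.7 kcal/mol in the gas phase. Acetonitrile lowers the barrier by 1.2 kcal/mol in the conductor-like model and lowers it by 0.9 kcal/mol in SMD. Toluene lowers the barrier by 0.7 kcal/mol in the conductor-like model and lowers it by 0.3 kcal/mol in SMD: the second counts as about the same as in the gas phase. Acetonitrile and toluene leave the barrier about where the other does, 0.5 kcal/mol apart, both in the conductor-like model. Charges are IAO charges. The labelled atoms are, as drawn, N1, S2, C3, C4 and C7: C3-C7 and S2-C4 form at them, and C3-N1 and C7-C4 are triple bonds in the reactants and ring bonds in the product. The labelled atoms bear 0.28 e more charge, whatever its sign, at the transition state than at the reactant end of the path. Take 100 steps computed alike whose labelled atoms bear over 0.10 e more charge, signs aside, at the transition state: acetonitrile in the conductor-like model lowers the barrier in 64 of them, leaves it about the same in 20 and raises it in 16; this step is among the 64 with the lower barrier; in SMD acetonitrile lowers this step's barrier.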